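Start with what stands on the two alkene carbons in this drawing: `[N-:9]=[N+:5]=[O:4].CC(=O)C1=CC(=O)[CH:3]=[CH:7]C1=O>>CC(=O)C1=CC(=O)[C@H:3]2[O:4][N:5]=[N:9][C@H:7]2C1=O`. C3 and C7 each carry one hydrogen, and each is bonded to a ring carbonyl carbon. The carbonyl next to C7 is bonded to the ring carbon that bears the acetyl group. The carbonyl next to C3 is bonded to a ring carbon with one hydrogen, and that carbon is double-bonded to the acetyl-bearing carbon. The step drawn here, read from left to right, is a 1,3-dipolar cycloaddition of nitrous oxide to an alkene.

The alkene partner is a benzoquinone with one acetyl group, and its C3-C7 double bond lies in a six-membered carbon ring. The other partner is nitrous oxide, a chain of three atoms running N9, N5, O4, drawn with a formal negative charge on N9 and a formal positive charge on N5. The product is a single neutral molecule with a new ring of five atoms, made up of C3, O4, N5, N9 and C7 and sharing C3 and C7 with the six-membered ring. Two bonds form: O4-C3 and N9-C7. No bond is lost outright in the drawing. O4-N5 drops to a single bond, and C3-C7 drops to a single bond. C3 and C7 are both drawn as stereocentres in the product.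

The two levels differ in how the energy is computed, not in the structures: the geometries are those of B3LYP-D3(BJ)/def2-SVP; by reaction energy is meant the difference between the separate, relaxed molecules of the two sides; the energies are electronic, in the gas phase. The reaction energy of this step is 5.0 kcal/mol at B3LYP-D3(BJ)/def2-SVP, 8.1 kcal/mol at B3LYP-D3(BJ)/def2-TZVP: the reaction energy shifts by +3.1 kcal/mol. Among the 152 steps counted for this class, the median shift is +4.0 kcal/mol and eight of ten fall between +3.4 kcal/mol and +4.7 kcal/mol; among those counted, this step lies under that span. Given a further step of the class, add 4.0 kcal/mol to its reaction energy at B3LYP-D3(BJ)/def2-SVP to estimate the one at B3LYP-D3(BJ)/def2-TZVP, usually to within 0.7 kcal/mol, that span's farthest reach from its median; it is the shift's spread that the margin measures: how near either level comes to the true value is another matter. This step by the rule: 5.0 kcal/mol plus 4.0 kcal/mol comes to 9.0 kcal/mol, where B3LYP-D3(BJ)/def2-TZVP gives 8.1 kcal/mol; the difference, 0.9 kcal/mol, is outside the margin.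

How often such an estimate holds was counted on some computed cases of the class; for further cases it may hold less often.

This step's reaction energy is better taken from ωB97M-V/def2-TZVP, which on the same geometries gives -1.2 kcal/mol.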